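Step to keep for later: `[CH:8]#[N+:3][CH2-:5].C[C:1](C)=[CH:6]C1CCC1>>C[C:1]1(C)[CH:8]=[N:3][CH2:5][C@@H:6]1C1CCC1`.

The forecaster reasoned that C5 would act as a strongly nucleophilic end and C8 as the electrophilic end of the dipole, which is probably mistaken, as the nucleophilic end of such a dipole is usually the nitrile carbon, C8. Reading the drawing, C8 and N3 are joined by a triple bond, N3 has the formal positive charge and C5, a methylene end, has the formal negative one. C1 and C6 share a double bond; C1 bears two methyl groups and C6 bears a hydrogen and a cyclobutyl ring.

As drawn, from left to right, this step is a 1,3-dipolar cycloaddition of a nitrile ylide to an alkene.

Partner A is `[CH:8]#[N+:3][CH2-:5]`, which bears N3, C5 and C8, and partner B is `C[C:1](C)=[CH:6]C1CCC1`, which bears C1 and C6. Two bonds form, C8-C1 and C5-C6. The product `CC1(C)C=NC[C@@H]1C1CCC1` carries a five-membered ring.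

The forecaster reasoned that partner A would be among the most reactive dipoles, with a high-lying occupied orbital. It argued that such a dipole would need no activating groups on the alkene. The forecaster judged that partner B would be electron-rich and that this would weaken the main orbital interaction from dipole to alkene. The two methyl groups on C1 should also make the approach of C8 harder. The forecaster expected a barrier somewhat above the lowest ones seen for activated partners.

The contacts at the transition state should differ. The forecaster expected C5-C6 to be the shorter one, with C5 going for the less substituted carbon C6. C8-C1 should be the longer one, with C8 meeting the carbon that bears both methyl groups. The forecaster reasoned that both forming bonds would still be long and that the two partners would be only modestly distorted. It concluded that the transition state should be early, in a strongly exothermic ring formation from a high-energy dipole.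

Now to the calculation. Energies are given in electronic energy at ωB97M-V/def2-TZVP//B3LYP-D3(BJ)/def2-SVP in the gas phase and a barrier is counted from the complex of the two partners, unless something else is named.

How high is the climb? One set of structures, the saddle point and the minima on both sides as optimised at B3LYP-D3(BJ)/def2-SVP, gives a barrier in electronic energy above the complex of the two partners in the gas phase of 12.7 kcal/mol at B3LYP-D3(BJ)/def2-SVP, 13.8 kcal/mol at B3LYP-D3(BJ)/def2-TZVP, 15.0 kcal/mol at M06-2X/def2-TZVP, 16.4 kcal/mol at ωB97X-D/def2-TZVP and 14.6 kcal/mol at ωB97M-V/def2-TZVP. The blind forecast of 14.0 kcal/mol for the barrier in electronic energy above the complex of the two partners at ωB97M-V/def2-TZVP//B3LYP-D3(BJ)/def2-SVP in the gas phase lies 0.6 kcal/mol under the calculated value and counts as a hit. Over the whole step, the calculation has a -70.0 kcal/mol reaction energy at ωB97M-V/def2-TZVP//B3LYP-D3(BJ)/def2-SVP in the gas phase, in electronic energy, between the minima at the two ends of the path.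

Next, the saddle point itself. It has a single imaginary frequency of 421i cm-1, and the path runs in one stage. The optimised structure has C8-C1 measuring 2.40 Å at the transition state. The forecast of 2.60 Å for C8-C1 is 0.20 Å longer than the calculated value. The other contact comes out as C5-C6 measuring 2.47 Å. As for this second distance, the forecast of 2.25 Å for C5-C6 is 0.22 Å shorter than the calculated value. The guess that C5-C6 would be the shorter of the two contacts does not hold. For scale, the path ends with C8-C1 measuring 1.52 Å at the product end of the path and C5-C6 measuring 1.55 Å.

How far have the bonds come? The bond orders are of Wiberg's kind, in the IAO basis and the charges are IAO charges, at B3LYP-D3(BJ)/def2-SVP. The saddle point carries a bond order of 0.24 for C8-C1 at the transition state and a bond order of 0.25 for C5-C6. C8-C1 stands at 24% of its change in bond order, and C5-C6 stands at 25% of its change in bond order. Comparing the two, at the transition state, C5-C6 and C8-C1 are about equally far along, with a synchronicity of 0.99 at the transition state. The blind forecast that the transition state would be early holds: this is an early transition state.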